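In `O[C@H]1C[N:4]2[C@H]1[CH2:9]2>>O[C@H]1C[NH+:4]2[C@H]1[CH-:9]2`, N4-H9 has to form and C9-H9 has to break. In this step a hydrogen-nitrogen bond forms and a carbon-hydrogen bond breaks; the steps of its class, steps that start from one molecule, taken from two public data sets and computed anew, all share this pattern of bonds between the same elements. In the steps of one class the same bonds change and the same ones share an atom; the members have at most 9 non-hydrogen atoms. The reactant is a neutral bicyclic molecule with five ring atoms, four carbons and N4, and a hydroxyl group as its one substituent. A four-membered ring and a three-membered ring share the bond between N4 and a methine carbon. The three-membered ring consists of N4, that methine carbon and C9. The four-membered ring consists of N4, the same methine carbon, the carbon bearing the hydroxyl group and a ring methylene carbon. N4 is a tertiary amine nitrogen at the ring fusion: it carries three carbons, no hydrogen and no formal charge. C9 is also a methylene carbon, bonded to N4 and to the methine carbon, and H9 is one of its two hydrogens. H9 transfers between two atoms that are directly bonded to each other as drawn. In the product, N4 bears the former H9 and a formal positive charge, while C9 bears one hydrogen and a formal negative charge, and the molecule as a whole remains neutral. B3LYP-D3(BJ)/def2-SVP, gas phase, for energies, geometries and harmonic frequencies alike; in this class one molecule passes through the saddle point, and both barriers count from the minimum at the reactant end of the path. A barrier with zero-point energy is the electronic barrier plus the change in the energy that vibrations retain at absolute zero. A correction of -3.5 kcal/mol leads from this step's barrier of 65.3 kcal/mol in electronic energy to 61.8 kcal/mol with zero-point energy. 197 steps counted for the class: a median correction of -3.7 kcal/mol, four in five between -4.3 kcal/mol and -3.2 kcal/mol; this step's correction lies inside that range. With 3.7 kcal/mol taken off, the electronic barrier met the barrier with zero-point energy within 0.6 kcal/mol in at least four of five counted steps; the same serves for a further step of the class. On this step the rule predicts 61.6 kcal/mol, the calculation finds 61.8 kcal/mol, 0.2 kcal/mol away, inside the margin.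

How often such an estimate holds was counted on some computed cases of the class; for further cases it may hold less often.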